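`C[c:7]1[n:4][n:3](-c2cccc(C(=O)C(F)(F)F)c2)[c:5](=O)[o:9]1`

The ring of the reactant carries three groups at its reacting atoms: a methyl group on C7, a carbonyl oxygen on C5, and on N3 a phenyl ring that bears a trifluoroacetyl group in the meta position. The step as drawn is `C[c:7]1[n:4][n:3](-c2cccc(C(=O)C(F)(F)F)c2)[c:5](=O)[o:9]1>>C[C:7]#[N+:4][N-:3]c1cccc(C(=O)C(F)(F)F)c1.O=[C:5]=[O:9]`.

The step drawn here, read from left to right, is a loss of carbon dioxide from a 1,3,4-oxadiazol-2(3H)-one to a nitrile imine.

The left side is one molecule, `C[c:7]1[n:4][n:3](-c2cccc(C(=O)C(F)(F)F)c2)[c:5](=O)[o:9]1`, with a five-membered ring made of N3, N4, C5, C7 and O9. The right side is two molecules: carbon dioxide, `O=[C:5]=[O:9]`, and the open-chain nitrile imine `C[C:7]#[N+:4][N-:3]c1cccc(C(=O)C(F)(F)F)c1`. Two ring bonds break, C7-O9 and N3-C5. Breaking C7-O9 parts O9 from C7, and breaking N3-C5 parts C5 from N3. Atoms C5 and O9 end up in carbon dioxide, along with the carbonyl oxygen of C5. C5-O9 rises to a double bond there, so C5 ends with two double bonds to oxygen. Atoms C7, N4 and N3 make up the chain of the other product, where C7-N4 is drawn as a triple bond. No new bond joins atoms that were apart in the reactant. The reactant is drawn with no formal charges, while the nitrile imine has a formal positive charge on N4 and a formal negative charge on N3. On the product side C7 has no bond to oxygen, and N3 has no bond to a carbonyl carbon.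

Each reaction energy is the difference between the separate, relaxed molecules of the two sides: what the product side has, less what the reactant side has; in this class one molecule becomes two; the geometries, the harmonic frequencies and the energies all come from one level, B3LYP-D3(BJ)/def2-SVP in the gas phase; 298.15 K, every species an ideal gas at 1 atm. This step's reaction energy: 43.2 kcal/mol in electronic energy, 26.5 kcal/mol in free energy; the correction is -16.7 kcal/mol. -14.1 kcal/mol is the entropy term by itself: splitting one molecule into two trades vibration for translation and rotation; the rest of the correction, -2.6 kcal/mol, is zero-point energy and thermal enthalpy. Across all classes, over 8,144 computed steps in which one molecule becomes two (none larger than 24 non-hydrogen atoms), the median correction is -15.1 kcal/mol, four in five from -17.1 kcal/mol to -13.3 kcal/mol; so a step of no known class is estimated by its electronic reaction energy less 15.1 kcal/mol, with 2.0 kcal/mol as the margin. That margin comes from the steps counted, most of which lose a small molecule, and does not hold for every class: many steps that split a molecule take off about 18 kcal/mol. The 111 steps counted for this class have their median correction at -16.4 kcal/mol, and four in five of the corrections lie between -16.9 kcal/mol and -15.7 kcal/mol; the step told here stands inside that range. With the class known, take 16.4 kcal/mol off a further step's electronic reaction energy to get the one in free energy, with a margin of 0.7 kcal/mol, as far as that range reaches from the median; both margins are on the correction between the two kinds of energy, neither on the level's own error. Here the rule by the count of molecules yields 28.1 kcal/mol and the calculation 26.5 kcal/mol: a gap of 1.6 kcal/mol, inside that rule's margin of 2.0 kcal/mol. By the class's median, 43.2 kcal/mol less 16.4 kcal/mol, the estimate for this step is 26.8 kcal/mol: a gap of 0.3 kcal/mol to the computed 26.5 kcal/mol, inside the class's margin of 0.7 kcal/mol; here the class's rule comes nearer.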